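`C/[N:2]=[C:9](\C)[O:7][c:6]1ccc(-c2ccco2)cc1`

Methyl groups sit on N2 and on C9, and a benzene ring sits on O7 through its carbon C6, in the reaction as drawn: `C/[N:2]=[C:9](\C)[O:7][c:6]1ccc(-c2ccco2)cc1>>C[N:2]([C:9](C)=[O:7])[c:6]1ccc(-c2ccco2)cc1`. As drawn, from left to right, this step is a Chapman rearrangement. The molecule on the left is an aryl imidate, with a double bond between C9 and N2 and a single bond between C9 and O7. The ring positions beside C6 are unsubstituted, and the ring carbon opposite C6 carries a furan ring, joined through the furan carbon next to its ring oxygen. The atoms C6, O7, C9 and N2 form an open chain in that order, with the nitrogen at one end and the aryl carbon at the other. The molecule on the right is a tertiary amide, with C9 as its carbonyl carbon and O7 as its carbonyl oxygen. The new bond on the product side is C6-N2, which joins the two ends of that chain. The bond that is gone is C6-O7. C9-N2 drops to a single bond, and O7-C9 rises to a double bond. On the left N2 has two bonded neighbours and O7 has two; on the right N2 has three and O7 has one. The two sides are isomers, with one molecule on each. Throughout this class one molecule becomes another; both reaction energies are differences between the reactant and the product, each at its lowest located minimum, product side less reactant side; everything here is at B3LYP-D3(BJ)/def2-SVP in the gas phase, the geometries and harmonic frequencies too. For this step the calculation gives a reaction energy of -21.3 kcal/mol in electronic energy and of -20.7 kcal/mol with zero-point energy: its correction is +0.6 kcal/mol. Zero-point energy is what vibrations hold even at absolute zero; as many molecules leave as entered, and what changes is how stiff the vibrations are. Leaving the class aside and counting all 14,077 computed steps in which one molecule becomes another, none larger than 26 non-hydrogen atoms, the median of the corrections is 0.0 kcal/mol and four in five fall between -0.9 kcal/mol and +1.8 kcal/mol; where no class is known, nothing is added to the electronic reaction energy; keep a margin of 1.8 kcal/mol. In this class by itself 151 steps are counted: a median correction of +0.6 kcal/mol, with four in five from +0.3 kcal/mol to +0.8 kcal/mol; this step lies inside that range. The class's rule gives a further step's reaction energy with zero-point energy as its electronic reaction energy plus 0.6 kcal/mol, give or take 0.3 kcal/mol, that range's farthest reach from its median; what the margin covers is the correction's spread, not the error of a reaction energy. On this step the coarser rule adds nothing: -21.3 kcal/mol against -20.7 kcal/mol computed, 0.6 kcal/mol apart, inside the coarser rule's margin of 1.8 kcal/mol. The class's rule on this step: -21.3 kcal/mol plus 0.6 kcal/mol gives -20.7 kcal/mol, which is the computed value to the tenth; on this step the class's rule is the closer of the two.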